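What has to happen to the bonds, before anything is said of energies? Reading `C[C:7](=[O:3])[NH:8][N:4](O)[CH3:6]` against the two fragments `O[N:4]=[CH2:6]` and `[H]/[N:8]=[C:7](/C)[OH:3]`, the list is short. O3-H6 forms. C6-H6 breaks, and N4-N8 breaks. Beside these, C6-N4 rises to a double bond, N8-C7 rises to a double bond, and C7-O3 drops to a single bond. H6 begins on the methyl carbon C6 and ends on the carbonyl oxygen O3. The atoms involved, O3, C7, N8, N4, C6 and H6, close a ring of six atoms at the transition state.

The drawing tells which bonds change and is silent on everything else. So the questions are these. In what sequence do the bonds change along the path? Where on the path does the transition state lie? How high is the barrier?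

Two conventions have to be fixed, or the numbers mean nothing. On how a bond is gauged: the bond orders are of Wiberg's kind, in the IAO basis. On the energies: barriers are counted from the minimum at the reactant end of the path; unless something else is named they are given in electronic energy, in the gas phase, at B3LYP-D3(BJ)/def2-SVP.

The place to inspect is the top of the path, and what has to be known there is where H6 stands between C6 and O3, and what remains between N4 and N8. By the computed path, 74% into the stretch of the path in which the bonds change, the electronic energy at B3LYP-D3(BJ)/def2-SVP in the gas phase stands at 46.2 kcal/mol above the minimum at the reactant end of the path; O3-H6 is 1.45 Å long (bond order 0.25), C6-H6 is 1.22 Å long (0.63), N4-N8 is 2.20 Å long (0.35). Is this point the saddle itself? In the calculation, the transition state comes at 74% of the stretch of the path in which the bonds change.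

A sceptic then asks whether the sequence of bond changes has been settled over the whole path, and for which pairs of bonds. For the nitrogen-nitrogen bond and the new bond to oxygen it has: along the path N4-N8 changes before O3-H6. Against the bond from carbon to hydrogen the same question gets its own reply: along the path N4-N8 changes before C6-H6.

What is left to check is the product end. The things to look at there are whether H6 has settled on O3, what distance separates it from C6, and what distance separates the two nitrogen atoms. Close to the end of the stretch, 97% into the stretch of the path in which the bonds change, the electronic energy at B3LYP-D3(BJ)/def2-SVP in the gas phase stands at 26.5 kcal/mol above the minimum at the reactant end of the path; O3-H6 is 1.00 Å long (bond order 0.74), C6-H6 is 1.70 Å long (0.11), N4-N8 is 2.30 Å long (0.07).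

That leaves the height. How much does the answer depend on the method that evaluates the energy? The path's own level yields a barrier in electronic energy above the minimum at the reactant end of the path at B3LYP-D3(BJ)/def2-SVP in the gas phase that comes to 46.2 kcal/mol. A single-point evaluation on the same geometries returns a barrier in electronic energy above the minimum at the reactant end of the path at ωB97M-V/def2-TZVP//B3LYP-D3(BJ)/def2-SVP in the gas phase that comes to 52.6 kcal/mol.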